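The bonds to be made and broken can be read off `C[Si](C)(C)O[C@H:1]1[CH2:5][CH:9]=[N:8]1>>C[Si](C)(C)O/[CH:1]=[N:8]\[CH:9]=[CH2:5]`. C5-C1 breaks. C5-C9 rises to a double bond, N8-C1 rises to a double bond, and C9-N8 drops to a single bond. No pair of atoms that stands unbonded in the reactant is bonded in the product: the two new double bonds grow on links that exist from the start.

What does the reactant look like? It has a four-membered ring. Going round it, C1 is joined to C5, C5 to C9, C9 to N8, and N8 back to C1. C1 is a stereocentre, with one hydrogen and the oxygen of the trimethylsilyl ether. C5 is a methylene group. C9 has one hydrogen and holds the double bond to N8, the one double bond of the ring.

What does the product look like? It is an open chain with two double bonds. The methylene end C5 is doubly bonded to C9, C9 is singly bonded to N8, N8 is doubly bonded to C1, and C1 still has its oxygen. The stereocentre at C1 is gone, and the chain has a defined geometry at its carbon-nitrogen double bond instead.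

What stays as it is? No hydrogen moves: C1 and C9 have one each on both sides, and C5 has two. The oxygen stays on C1, and the silicon with its three methyl groups stays on the oxygen. Neither structure bears a formal charge.

What does it cost to open this ring?

Each number in a solvent rests on single points at the gas-phase geometries, in electronic energy at B3LYP-D3(BJ)/def2-SVP, and is set against the gas phase; the barrier is counted from the minimum at the reactant end of the path; up to 0.5 kcal/mol counts as about the same. The calculation finds for this ring opening a barrier of 37.8 kcal/mol in the gas phase. In the conductor-like model acetonitrile lowers the barrier by 0.2 kcal/mol and toluene lowers it by 0.2 kcal/mol: both count as about the same as in the gas phase. In SMD acetonitrile raises the barrier by 0.7 kcal/mol and toluene raises it by 1.0 kcal/mol. Between the conductor-like model and SMD the barrier differs most for toluene: by 1.2 kcal/mol, SMD's being the higher.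

Charges are IAO charges. The labelled atoms are the ring atoms of the drawn reactant, C1, C5, C9 and N8, and the bonds that change at them are C5-C1, which breaks, C5-C9 and N8-C1, which rise to double bonds, and C9-N8, which drops to a single bond. At the transition state the labelled atoms bear 0.24 e more charge, signs aside, than at the reactant end of the path. Of every 100 steps computed alike whose labelled atoms bear over 0.10 e more charge, signs aside, at the transition state, acetonitrile in the conductor-like model lowers the barrier in 64, leaves it about the same in 21 and raises it in 15: this step is one of the 21 with about the same barrier; in SMD acetonitrile raises this step's barrier.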